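On seeing the structures, the forecaster pictured a linear dipole with its negative charge on the terminal sulfur and its positive charge on the central nitrogen. We write the step on the board as drawn, with labels on the reacting atoms: `COC(=O)C[C:4]#[N+:5][S-:2].c1cc([CH:6]=[CH2:7])cs1>>COC(=O)C[C:4]1=[N:5][S:2][C@@H:6](c2ccsc2)[CH2:7]1`. The step drawn here, read from left to right, is a 1,3-dipolar cycloaddition of a nitrile sulfide to an alkene. Partner A is `COC(=O)C[C:4]#[N+:5][S-:2]`, which bears S2, C4 and N5, and partner B is `[CH2:7]=[CH:6]c1ccsc1`, which bears C6 and C7.

Let us read the drawing slowly, colleagues, atom by atom. C4 carries a methylene group that leads on to the ester group, and C4 is joined to N5, which is joined to S2. In partner B, C6 bears the thiophene ring and C7 is the open methylene end of the vinyl group. On the right of the arrow, S2 is bonded to C6 and C4 is bonded to C7. We need two new bonds, then: C4-C7 and S2-C6. C7-C6 drops to a single bond, and C4-N5 is drawn triple on the left and double on the right. The product on the right holds a five-membered ring made of sulfur, nitrogen and three carbons.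

Now we follow the forecaster through these drawings. The forecaster judged this dipole to be high in energy and weakly bound. It expected a strongly exothermic step and a low barrier from the separated molecules. The ester-bearing methylene group on C4 should help a little, and the thiophene ring on C6 should leave the pairing reasonably matched. The forecaster reasoned that C4-C7 should be well developed at the transition state, since it would join two first-row carbons at the methylene end. S2-C6 should stay long there, since it would involve the larger sulfur atom at the substituted carbon. The forecaster concluded that the transition state should be early, since it should resemble the reactants in a strongly exothermic step with a low barrier.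

Let us turn to the saddle point that the calculation locates. It has a single imaginary frequency of 345i cm-1, and the path has a single stage. We take the carbon-carbon contact to begin with, where the optimised structure has a C4-C7 distance of 2.19 Å at the transition state. The forecast of 2.20 Å for C4-C7 came out 0.01 Å too long, which counts as a hit. Now the contact to sulfur, where the same structure places an S2-C6 distance of 3.00 Å. The forecast of 2.70 Å for S2-C6 came out 0.30 Å too short. To give these distances a scale, we write beside them a C4-C7 distance of 1.52 Å at the product end of the path and an S2-C6 distance of 1.89 Å.

Distances alone leave us wanting a second measure, so we bring one in. Charges are IAO charges and bond orders are Wiberg bond orders in the IAO basis, at B3LYP-D3(BJ)/def2-SVP. At the saddle point we read a bond order of 0.30 for C4-C7 at the transition state and a bond order of 0.18 for S2-C6. For the two bonds already present in the reactants, the structure has a bond order of 2.17 for C4-N5 and a bond order of 1.61 for C7-C6. The motion across the saddle point has its own say here: C4-C7 makes up 91% of the stretching of the two forming bonds in the imaginary mode, and S2-C6 makes up 9% of the stretching of the two forming bonds in the imaginary mode. Along the path S2-C6 lags behind C4-C7. Next we put the bond orders on a common scale. C4-C7 has covered 30% of the way to its product bond order at the transition state, and S2-C6 has covered 19% of the way to its product bond order. On average the two forming bonds stand at 25% of their change in bond order. The blind forecast that the transition state would be early holds: the transition state is early.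

What about the charges on the reacting atoms? Sulfur is where we look to begin with: the path starts from -0.14 e on S2 at the reactant end of the path and reaches -0.02 e on S2 at the transition state. At the carbon end of the dipole, the same comparison runs from 0.13 e on C4 at the reactant end of the path to 0.10 e on C4 at the transition state. On the methylene end of the vinyl group we write -0.30 e on C7 at the reactant end of the path beside -0.31 e on C7 at the transition state. On the ring-bearing carbon we write -0.13 e on C6 at the reactant end of the path beside -0.11 e on C6 at the transition state. Between the two molecules, partner A has taken up 0.03 e of charge at the transition state, and partner B has given up 0.03 e of charge at the transition state.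

That leaves the energies, and we should fix our terms before we write any of them down. Unless something else is named, an energy here is an electronic energy at ωB97X-D/def2-TZVP on geometries from B3LYP-D3(BJ)/def2-SVP in the gas phase, and a barrier is counted from the separated molecules. We start with what it costs to bring the two molecules into shape. The electronic distortion energy of partner B at B3LYP-D3(BJ)/def2-SVP in the gas phase, 4.7 kcal/mol, is smaller than that of partner A, 14.4 kcal/mol. Against that cost we set an electronic interaction energy of -19.3 kcal/mol between the two distorted partners at the transition state at B3LYP-D3(BJ)/def2-SVP in the gas phase. Across the whole step, the calculation has a -50.5 kcal/mol reaction energy in electronic energy between the separate, relaxed molecules of the two sides at ωB97X-D/def2-TZVP//B3LYP-D3(BJ)/def2-SVP in the gas phase. Last on the board comes the climb itself. On the geometries optimised at B3LYP-D3(BJ)/def2-SVP, the saddle point's and those of the minima on both sides, the barrier in electronic energy above the separated molecules in the gas phase comes to 6.6 kcal/mol at M06-2X/6-311+G(d,p), 8.4 kcal/mol at M06-2X/def2-TZVP, 7.0 kcal/mol at ωB97M-V/def2-TZVP and 8.2 kcal/mol at ωB97X-D/def2-TZVP. The blind forecast of 10.0 kcal/mol for the barrier in electronic energy above the separated molecules at ωB97X-D/def2-TZVP//B3LYP-D3(BJ)/def2-SVP in the gas phase came out 1.8 kcal/mol too high, which counts as a hit.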